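Student: How high is the barrier when the formyl group in `N/N=C1\NC1C=O` shifts from carbon to nitrogen, and what does the saddle point look like?

Tutor: Let me begin with what a forecaster thought who had only the drawings. The forecaster reasoned that the product would hold an unfavourable count of pi electrons in its three-membered ring. It reasoned that the product should therefore lie above the reactant, and it expected a late transition state. The forecaster pictured the formyl carbon bridging the two termini in a four-centred arrangement. In the forecaster's view, holding both partial bonds at once would be costly, and it thought that the small ring would keep the termini from adjusting their angles. The forecaster held that lone-pair donation from the neighbouring nitrogen atoms could not offset the destabilisation of the product. From this it guessed a value for the barrier. It also expected both partial bonds to be stretched against ordinary bonds, and it guessed that the breaking one would be the longer of the two.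

Now the structures themselves, as drawn in `N/[N:4]=[C:8]1\N[CH:7]1[CH:2]=O>>N[N:4]([CH:2]=O)[C:8]1=[CH:7]N1`. In the reactant the formyl carbon C2 is bonded to the ring carbon C7, and N4 is joined to the ring carbon C8 by a double bond outside the ring. In the product, `N[N:4]([CH:2]=O)[C:8]1=[CH:7]N1`, C2 is bonded to N4. So C7-C2 breaks and C2-N4 forms. C7-C8 rises to a double bond inside the ring, and C8-N4 drops to a single bond. The four atoms C2, N4, C8 and C7 make up the ring of reacting atoms at the transition state.

What does that ring look like? The calculation gives lengths of 1.78 Å for C2-N4 and 2.12 Å for C7-C2 at the transition state. Before going on to bond orders, a word on terms: by bond order is meant the Wiberg bond order in the IAO basis, by charge the IAO charge, at B3LYP-D3(BJ)/def2-SVP on the data set's geometries. For the two bonds to the migrating carbon the calculation gives a bond order of 0.53 for C2-N4 at the transition state and a bond order of 0.38 for C7-C2. For the two bonds of the framework it gives a bond order of 1.18 for C7-C8 and a bond order of 1.33 for C8-N4. On how far each of the bonds to C2 has come: C2-N4 has made 46% of its change in bond order, and C7-C2 has made 64% of its change in bond order. Put as one figure, on average the two forming and breaking bonds stand at 55% of their change in bond order. The charges in the same picture are a charge of 0.28 e on C2, a charge of -0.27 e on C7 and a charge of -0.20 e on N4.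

Now your question about the height. A convention comes with it: barriers are counted from the reactant as the data set optimised it on its own; unless something else is named they are given in electronic energy, in the gas phase, at B3LYP-D3/TZVP. The energies are the RGD1 data set's own, at B3LYP-D3/TZVP; the set assigned the saddle point to this reaction with a trained classifier and reports no path followed from it at a DFT level; bond orders and charges are ours, at B3LYP-D3(BJ)/def2-SVP on the data set's geometries. For the forward step the calculation gives a 70.5 kcal/mol barrier in electronic energy at B3LYP-D3/TZVP in the gas phase (above the reactant as the data set optimised it on its own). Between the two sides it gives a reaction energy of 27.4 kcal/mol in electronic energy at B3LYP-D3/TZVP in the gas phase (between the molecules of the two sides, each as the data set optimised it on its own). For the way back it gives a reverse barrier of 43.1 kcal/mol in electronic energy at B3LYP-D3/TZVP in the gas phase (above the product as the data set optimised it on its own).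

That leaves the guesses, one at a time. On the height: the blind forecast of 45.0 kcal/mol for the barrier in electronic energy at B3LYP-D3/TZVP in the gas phase (above the reactant as the data set optimised it on its own) came out 25.5 kcal/mol too low. On the position of the saddle point: the blind forecast that the transition state would be late does not hold: the saddle point is central. On the forming bond: the blind forecast of 1.95 Å for C2-N4 at the transition state came out 0.17 Å too long. On the breaking bond: the forecast of 2.05 Å for C7-C2 came out 0.07 Å too short, which counts as a hit.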